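In `C[C:6]([CH3:10])=[CH:2][C-:4](C)[N+:9]#[C:3]c1ccc(F)cc1>>C[C:6](=[CH2:10])/[CH:2]=[C:4](C)\[N:9]=[CH:3]\c1ccc(F)cc1`, the bond H10-C3 has to be made and the bond H10-C10 has to be broken. The step drawn here, read from left to right, is a [1,6] shift of hydrogen from a methyl group, cis to the dipole on the far carbon of the vinyl group, to the nitrile carbon of a C-vinyl nitrile ylide, giving a 2-azatriene. The reactant holds an open chain of six heavy atoms, C10, C6, C2, C4, N9 and C3, and H10 stands at one end of that chain, on C10, as one of the three hydrogens of a methyl group. C6 bears this methyl group, another methyl group and a double bond to C2, which carries one hydrogen. C4 is bonded to C2 and to N9, and it bears a methyl group and the formal negative charge. N9 bears the formal positive charge and a triple bond to C3. C3, at the other end of the chain, bears a para-fluorophenyl group and no hydrogen. The two formal charges stand on adjacent atoms, and the reactant as a whole is neutral. In the step, C10-C6 rises to a double bond, C2-C4 rises to a double bond, and C6-C2 drops to a single bond. The product carries no formal charge: C10 is a terminal methylene carbon, and C3 bears the former H10 and a double bond to N9. The class here is one where one molecule passes through the saddle point; the barriers stand above the reactant at its lowest located minimum, and B3LYP-D3(BJ)/def2-SVP, gas phase, supplied energies, geometries and harmonic frequencies. At absolute zero the vibrations still hold energy, the zero-point energy; its change up to the saddle point corrects the electronic barrier. With zero-point energy the barrier of this step reads 7.9 kcal/mol, in electronic energy 10.5 kcal/mol: they differ by the correction, -2.6 kcal/mol. Four in five corrections among 166 counted steps of this class fall between -2.5 kcal/mol and -2.0 kcal/mol; the median is -2.2 kcal/mol; the step told here lies under that range. To estimate a further step of this class, take 2.2 kcal/mol off its electronic barrier and expect to be within 0.3 kcal/mol, as for at least four in five counted steps. The rule's answer for this step is 8.3 kcal/mol, the calculated barrier 7.9 kcal/mol; they part by 0.4 kcal/mol: outside the margin.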